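The bonds to be made and broken stand in `C/[C:1](=[N:4]\O)[O:3][CH2:6]C>>C[C:1]([N:4](O)[CH2:6]C)=[O:3]`. C6-N4 forms. C6-O3 breaks. The steps of one class all share one pattern of changing bonds between the same elements; in this step a carbon-nitrogen bond forms, a carbon-oxygen bond breaks, a carbon-oxygen single bond becomes a double bond and a carbon-nitrogen double bond becomes a single bond; the members are steps that start from one molecule, taken from two public data sets and computed anew. The class takes in which changing bonds share an atom and leaves out all else in a structure; in size the members go up to 9 non-hydrogen atoms.

What is the starting molecule? It is a single open-chain molecule. C1 carries a methyl group, a single bond to O3 and a double bond to N4. N4 carries a hydroxyl group. O3 carries an ethyl group through its methylene carbon, C6, and C6 bears a methyl group and two hydrogens.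

Which group changes its place? The ethyl group does: joined through C6 to O3 in the reactant, it is joined through C6 to N4 in the product.

What shape do the reacting atoms take at the saddle point? C1, O3, C6 and N4 form a ring of four atoms there.

What is new in the product? C1-O3 rises to a double bond and C1-N4 drops to a single bond. The product is an amide. O3 is now a carbonyl oxygen bound to C1 alone, and N4 bears C1, the ethyl group through C6, and the hydroxyl group.

Counted from the minimum at the reactant end of the path: electronic energies, gas phase, geometries from B3LYP-D3(BJ)/def2-SVP throughout. At M06-2X/def2-TZVP this step's barrier is 62.4 kcal/mol, at ωB97M-V/def2-TZVP 57.9 kcal/mol: a move by -4.5 kcal/mol. For that change the class's median is -2.9 kcal/mol over 50 steps computed alike; eight of ten lie between -4.6 kcal/mol and -2.2 kcal/mol; this step lies inside that span. The rule to carry over to a next step of this class computed alike: barrier at M06-2X/def2-TZVP plus the class's median gives the barrier at ωB97M-V/def2-TZVP, within 1.7 kcal/mol for eight of ten or more of the steps counted. If nothing is added, this step's barrier at M06-2X/def2-TZVP is 4.5 kcal/mol off the one at ωB97M-V/def2-TZVP; once the median is added the distance is 1.6 kcal/mol (the sum: 59.5 kcal/mol): within the allowance. This step is one of the 50 steps counted.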